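Student: When the ylide with the acetyl group meets the terminal alkyne, which bonds change, and how high is the climb?

Tutor: Let us begin with what the drawing itself tells us, taking each reacting atom in turn and asking what sits on it or next to it. Here is the reaction as drawn: `C/[N+:1]([CH2-:10])=[CH:4]/[C:5](C)=[O:7].FC(F)C[C:6]#[CH:8]>>C[N:1]1[CH2:10][C:6](CC(F)F)=[CH:8][C@H:4]1[C:5](C)=[O:7]`. In the left-hand molecule, N1 carries a formal positive charge and a methyl group, and it has two labelled carbon neighbours. One is C10, a methylene end with a formal negative charge. The other is C4, joined to N1 by a drawn double bond; C4 bears one hydrogen and the acetyl group, whose carbonyl carbon is C5 and whose oxygen is O7.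

In the right-hand molecule, C6 and C8 are the two ends of the triple bond. C8 is the terminal carbon and bears one hydrogen. C6 bears a methylene group, and that methylene is joined to a carbon holding two fluorine atoms and a hydrogen.

Now read the product as drawn. C4 is bonded to C8 and C10 is bonded to C6, so two new bonds form, C4-C8 and C10-C6. The product holds a five-membered ring with one nitrogen in it. C8-C6, triple in the alkyne, is drawn double there, and N1-C4, double in the ylide, is drawn single. The acetyl group stays on C4, and the fluorinated chain stays on C6.

As drawn, from left to right, this step is a 1,3-dipolar cycloaddition of an azomethine ylide to an alkyne.

Throughout, energies are given in electronic energy at B3LYP-D3(BJ)/def2-SVP in the gas phase and a barrier is counted from the complex of the two partners, unless something else is named. Likewise, by bond order is meant the Wiberg bond order in the IAO basis.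

Keep your eye on the two pairs of atoms that must meet, C4 with C8 and C10 with C6. In the calculation, at 25% of the stretch of the path in which the bonds change, the electronic energy at B3LYP-D3(BJ)/def2-SVP in the gas phase is 9.9 kcal/mol above the complex of the two partners, with C4-C8 at 2.58 Å (bond order 0.14), C10-C6 at 2.43 Å (0.18).

Where does the transition state lie? The transition state lies at 33% of the stretch of the path in which the bonds change.

How high does it stand? The calculation gives a 10.5 kcal/mol barrier at B3LYP-D3(BJ)/def2-SVP in the gas phase, in electronic energy, above the complex of the two partners, beside an 11.5 kcal/mol barrier at ωB97M-V/def2-TZVP//B3LYP-D3(BJ)/def2-SVP in the gas phase, in electronic energy, above the complex of the two partners.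

How far have the two forming bonds come there, counted in bond order? The two forming bonds have made 24% of their change in bond order at the transition state, on average: by that measure (under 40% early, over 60% late) it is early; where it lies on the way, in per cent of the stretch, is another measure.

Along the path the bonds change in one stage.

Back on the path, C4-C8 and C10-C6 are again the bonds to read: at 77% of the stretch of the path in which the bonds change, the electronic energy at B3LYP-D3(BJ)/def2-SVP in the gas phase is 22.7 kcal/mol below the complex of the two partners, with C4-C8 at 1.98 Å (bond order 0.73), C10-C6 at 1.64 Å (0.91). At 77% of that stretch the path is not yet at its end: the energy there lies 36.5 kcal/mol above the minimum at the product end of the path. The step as a whole has a -59.2 kcal/mol reaction energy at B3LYP-D3(BJ)/def2-SVP in the gas phase, in electronic energy, between the minima at the two ends of the path.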